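In `O[O:8][CH2:1][CH:2]=[C:4]=[O:6]>>O[O:8][C:4](=[O:6])[CH:2]=[CH2:1]`, the bond to be made is O8-C4 and the bond to be broken is C1-O8. The steps of one class all share one pattern of changing bonds between the same elements; in this step a carbon-oxygen bond forms, a carbon-oxygen bond breaks, a carbon-carbon single bond becomes a double bond and a carbon-carbon double bond becomes a single bond; the members are steps that start from one molecule, taken from two public data sets and computed anew. In the steps of one class the same bonds change and the same ones share an atom; the members have at most 10 non-hydrogen atoms.

What is the reactant? It is a ketene: C4 carries two drawn double bonds, one to C2 and one to O6, and bears no hydrogen. C2 bears one hydrogen and links the ketene unit to C1, a methylene carbon. C1 carries the hydroperoxy group through O8, and the unlabelled oxygen beyond O8 bears the one hydroxyl hydrogen. The chain is open.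

How far apart are the two carbons that compete for O8? C1 and C4 are both bonded to C2 and not to each other: one atom, C2, separates them along the chain.

Which bonds of the carbon chain change with this exchange? C2-C4 drops to a single bond, and C1-C2 rises to a double bond.

What is new in the product? It is a peroxy acid: C4 now bears O8 beside O6 and C2. The new double bond C1-C2 ends the chain in a methylene group that carries no oxygen.

What shape has the saddle point? There, four of the five labelled atoms form a ring, and the fifth lies outside it.

The two barriers told here count from the minimum at the reactant end of the path; in this class one molecule passes through the saddle point; all at B3LYP-D3(BJ)/def2-SVP, geometries and harmonic frequencies too, as an ideal gas at 298.15 K and 1 atm. Zero-point energy, thermal enthalpy and entropy all change on the way up; the first two changes, and minus the temperature times the third, make the electronic barrier a free energy of activation. The electronic barrier of this step, 39.4 kcal/mol, becomes 38.8 kcal/mol in free energy: the correction amounts to -0.6 kcal/mol. Four in five of 284 counted steps of the class show a correction from -3.3 kcal/mol to -0.7 kcal/mol, median -2.2 kcal/mol; this step's correction lies over that range. To estimate a further step of this class, take 2.2 kcal/mol off its electronic barrier and expect to be within 1.5 kcal/mol, as for at least four in five counted steps. Here: 37.2 kcal/mol with the median correction, 38.8 kcal/mol by the calculation: 1.6 kcal/mol apart, outside the margin.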